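In `c1c(OC)c(cc(c1NC)Cl)C(=O)N[C@H]1CC[N:8](C1)CC.C[CH2:1][Br:9]>>C(C)[N+:8]1(C[C@@H](NC(=O)c2c(cc(NC)c(Cl)c2)OC)CC1)[CH2:1]C.[Br-:9]`, N8 is a ring nitrogen of the substrate with three carbon neighbours: an ethyl group and two ring methylene groups. One of these methylene groups joins N8 to the ring carbon that holds the amide nitrogen, and the aryl group of that amide carries chloro, methoxy and methylamino groups. C1 of the bromoethane is a methylene carbon bearing a methyl group and Br9. The change drawn is a substitution of halide by a tertiary amine. The N8-C1 bond forms and the C1-Br9 bond breaks, so N8 in the product has four carbon neighbours, two of them in ethyl groups, and a formal positive charge, beside a bromide ion. How high is the barrier at this one saddle point? What number does it take when the kind of energy changes, and what number when the count begins from another zero?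

To fix the convention, gas-phase electronic energy is meant, counted from the separate molecules, unless said otherwise. The source of both geometries and energies is OrbMol v2 (a neural network potential). For the saddle point of this step the calculation returns a barrier of 20.6 kcal/mol, in electronic energy, above the isolated molecules. Bare electronic energy is the first kind of energy; the next kind here is free energy, with its low modes treated after Grimme. That treatment places each vibration between an oscillator and a free rotor, the closer to the rotor the softer the vibration. On that footing this step has a barrier of 35.8 kcal/mol, in free energy (1 atm, 298 K, Grimme's treatment of low modes), above the isolated molecules. Free energy instead of electronic energy raises the barrier measured from the separated molecules by 15.2 kcal/mol. The path started from one initial conformer.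

The kind of energy is one choice, and the zero of the count is another. Two partners offer two zeros: the molecules apart, or the minimum that they form with each other. What barrier appears from that second zero? Back in electronic energy, the step shows a barrier of 29.9 kcal/mol, in electronic energy, above the complex of both partners. Counting from the partners' complex instead of the separated molecules puts 9.3 kcal/mol on the electronic barrier. The free-energy counterpart is a barrier of 31.5 kcal/mol, in free energy, above the complex of both partners. The potential mimics ωB97M-V with def2-TZVPD.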